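In `C/[C:9](O)=[C:2](\N)[CH:5]=O>>C[CH:9](O)[C:2](N)=[C:5]=O`, the bond to be made is C9-H5 and the bond to be broken is C5-H5. Sorted by what happens to the bonds, this step stands with steps that start from one molecule, from a public data set, recomputed alike, in which likewise a carbon-hydrogen bond forms, a carbon-hydrogen bond breaks, a carbon-carbon single bond becomes a double bond and a carbon-carbon double bond becomes a single bond. The class takes in which changing bonds share an atom and leaves out all else in a structure; in size the members go up to 8 non-hydrogen atoms. The reactant is a neutral, open-chain molecule with a chain of four carbon atoms: a methyl group, then C9, C2 and C5. It is at once an enol, an enamine and an aldehyde. C9 carries the methyl group and a hydroxyl group and is doubly bonded to C2. C2 carries an amino group and is singly bonded to C5. C5 is the aldehyde carbon, with a doubly bonded oxygen and H5, the hydrogen that changes place. C9 and C5 have no bond to each other; C2 is the atom that links them. As H5 passes from C5 to C9, C2-C5 rises to a double bond and C9-C2 drops to a single bond. At the saddle point the reacting atoms C9, C2, C5 and H5 form a ring of four atoms. The product is a ketene: the new C2-C5 double bond stands beside the carbon-oxygen double bond at C5, which now bears no hydrogen, while C9 bears the former H5, the methyl group and the hydroxyl group, and C2 bears the amino group. The geometries come from B3LYP-D3(BJ)/def2-SVP; the barriers, electronic energies in the gas phase, count from the minimum at the reactant end of the path. At M06-2X/def2-TZVP this step's barrier is 65.0 kcal/mol, at ωB97M-V/def2-TZVP 62.9 kcal/mol: a move by -2.1 kcal/mol. Eight of ten of the 194 steps of its class computed alike show a move between -1.9 kcal/mol and -0.7 kcal/mol, with a median of -1.3 kcal/mol: this step lies under the lower end of that span. The barrier at ωB97M-V/def2-TZVP of a next step computed alike is estimated by its barrier at M06-2X/def2-TZVP with the class's median added, give or take 0.6 kcal/mol: the sum lay that near in eight of ten or more of the steps counted. With nothing added this step's barriers at M06-2X/def2-TZVP and at ωB97M-V/def2-TZVP lie 2.1 kcal/mol apart; adding the median gives 63.7 kcal/mol and leaves 0.8 kcal/mol: outside the allowance. The 194 steps counted include this step.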